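What changes in this molecule, atom by atom, when its hydrogen moves over to the far end?

Take the drawing and read off the groups at the reacting atoms: `C[C:8]([CH3:2])=[C:7](C)[N-:4][N+:1]#[C:6]C(F)(F)F>>C[C:8](=[CH2:2])/[C:7](C)=[N:4]\[N:1]=[CH:6]\C(F)(F)F`. As drawn, from left to right, this step is a [1,6] shift of hydrogen from a methyl group, cis to the dipole on the far carbon of the vinyl group, to the nitrile carbon of an N-vinyl nitrile imine, giving an azine. This shift is one of two rival steps of this nitrile imine, and this calculation does not show it to beat the other, ring closure to a 4H-pyrazole.

C2, which carries H2, is a methyl carbon bonded to C8, and C8 carries a further methyl group. C6 is bonded to N1 and to a trifluoromethyl group. On the left stands the nitrile imine. There C8 is double-bonded to C7, C7 carries a methyl group and is bonded to N4, N4 bears a formal negative charge, and N1, with a formal positive charge, is triple-bonded to C6. On the right stands the azine, which has no formal charges. H2 passes from C2 to C6: H2-C2 breaks and H2-C6 forms. C2-C8 rises to a double bond, and C2 is now a methylene end. C8-C7 drops to a single bond. C7-N4 rises to a double bond. The carbon-nitrogen triple bond of the nitrile imine is a double bond in the azine, and the carbon of that bond now carries H2 beside its trifluoromethyl group.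

One set of geometries, optimised at B3LYP-D3(BJ)/def2-SVP, serves both levels; by reaction energy is meant the difference between the reactant and the product, each at its lowest located minimum; the energies are electronic, in the gas phase. This step's reaction energy reads -21.7 kcal/mol at B3LYP-D3(BJ)/def2-SVP and -23.2 kcal/mol at B3LYP-D3(BJ)/def2-TZVP; that is a shift of -1.5 kcal/mol. Over 99 counted steps of this class, the median shift is -1.4 kcal/mol and eight of ten fall between -1.9 kcal/mol and -0.7 kcal/mol; this step is among those counted and lies inside that span. On a further step of the class, the estimate of the reaction energy at B3LYP-D3(BJ)/def2-TZVP is the value at B3LYP-D3(BJ)/def2-SVP less 1.4 kcal/mol, allowing 0.7 kcal/mol, as far as that span reaches from the median; what the margin covers is the shift's spread among the counted steps, not the error of either level. Worked on this step, -21.7 kcal/mol less 1.4 kcal/mol makes -23.1 kcal/mol, against -23.2 kcal/mol at B3LYP-D3(BJ)/def2-TZVP, a gap of 0.1 kcal/mol, inside the margin; taken over unchanged, the value at B3LYP-D3(BJ)/def2-SVP would lie 1.5 kcal/mol from the one at B3LYP-D3(BJ)/def2-TZVP.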